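The bonds that have to be made and broken are read from the drawn reaction, `CO[C:2](=[CH2:8])[N-:9][N+:1]#[C:4]COC(C)=O>>CO[C:2]1=[N:9][N:1]=[C:4](COC(C)=O)[CH2:8]1`. C4-C8 is the one new bond: it joins C8, the methylene end of the vinyl unit, to C4, the carbon that carries the acetoxymethyl group. No link between two atoms is cut outright, and the remaining changes are changes of bond multiplicity. C2-C8, a double bond on the left, drops to a single bond. N9-C2, a single bond on the left, rises to a double bond. C4-N1 is drawn triple on the left and double on the right. N9-N1 is drawn single on both sides. On the left, N9 carries the formal negative charge, N1 the formal positive charge and C2 the methoxy group. The product, `CO[C:2]1=[N:9][N:1]=[C:4](COC(C)=O)[CH2:8]1`, bears no formal charge and holds a five-membered ring. Its ring atoms, in order, are C2, N9, N1, C4 and C8. C2 keeps the methoxy group, C4 keeps the acetoxymethyl group, and C8 remains a carbon with two hydrogens.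

As drawn, from left to right, this step is a 1,5-electrocyclisation of an N-vinyl nitrile imine. Bond orders are Wiberg bond orders in the IAO basis. Here the level is B3LYP-D3(BJ)/def2-SVP in the gas phase, energies are told in electronic energy and a barrier is measured from the minimum at the reactant end of the path, save where something else is named. The path runs in one stage.

The bond to look at along the path is C4-C8, which links the two ends of the open chain. 2% into the stretch of the path in which the bonds change, the electronic energy at B3LYP-D3(BJ)/def2-SVP in the gas phase stands at 9.8 kcal/mol above the minimum at the reactant end of the path; C4-C8 is 2.79 Å long (bond order 0.13). Where does the transition state lie? The transition state is reached at 27% of the stretch of the path in which the bonds change. What are the energy and the length of C4-C8 at that place? 27% into the stretch of the path in which the bonds change, the electronic energy at B3LYP-D3(BJ)/def2-SVP in the gas phase stands at 12.6 kcal/mol above the minimum at the reactant end of the path; C4-C8 is 2.51 Å long (bond order 0.29). How high is the barrier of this step? The calculation finds a barrier of 12.6 kcal/mol at B3LYP-D3(BJ)/def2-SVP in the gas phase, in electronic energy, above the minimum at the reactant end of the path. Beside it stands a barrier of 10.8 kcal/mol at ωB97M-V/def2-TZVP//B3LYP-D3(BJ)/def2-SVP in the gas phase, in electronic energy, above the minimum at the reactant end of the path. How far has the bond change come at the transition state? Judged by how far the bond change has come at the transition state, 22% (under 40% early, over 60% late), the transition state is early; the per cent of the stretch says where it lies on the way, which is another measure. At what place has C4-C8 made half of its change? C4-C8 has made half of its change by 50% of the stretch of the path in which the bonds change.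

The next point to look at again concerns C4-C8. 74% into the stretch of the path in which the bonds change, the electronic energy at B3LYP-D3(BJ)/def2-SVP in the gas phase stands at 8.2 kcal/mol below the minimum at the reactant end of the path; C4-C8 is 1.95 Å long (bond order 0.80). The point at 74% of that stretch is not the path's end: its energy stands 37.7 kcal/mol above the minimum at the product end of the path. The step has a reaction energy of -45.9 kcal/mol at B3LYP-D3(BJ)/def2-SVP in the gas phase, in electronic energy, between the minima at the two ends of the path. On the same geometries the more reliable ωB97M-V/def2-TZVP gives this step a reaction energy of -57.2 kcal/mol.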